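As drawn, each end of the nitrile imine bears a single hydrogen as its one substituent, and a methoxymethyl group stands on the nitrile carbon of its partner: `[CH:2]#[N+:9][NH-:7].COC[C:4]#[N:1]>>COC[c:4]1[nH:7][n:9][cH:2][n:1]1`. As drawn, from left to right, this step is a 1,3-dipolar cycloaddition of a nitrile imine to a nitrile. The nitrile imine, `[CH:2]#[N+:9][NH-:7]`, is a chain of three atoms: C2, N9, N7. C2 bears one hydrogen and is joined to N9 by a triple bond. N9 carries the formal positive charge. N7 bears one hydrogen and the formal negative charge, and N9-N7 is drawn as a single bond. The nitrile, `COC[C:4]#[N:1]`, has a cyano group in which C4 and N1 are joined by a triple bond. N1 is a terminal atom with no substituent. C4 is attached to a methylene carbon, and that carbon carries a methoxy group. The ether oxygen stands one atom away from the reacting carbon, and neither reacting atom of this partner bears a hydrogen. Two bonds form, C2-N1 and N7-C4, and each joins an end of the chain to an end of the cyano group. The carbon end of the chain meets the nitrogen of the cyano group, and the nitrogen end of the chain meets its carbon. At the saddle point the reacting atoms form a ring of five atoms. The product, `COC[c:4]1[n:1][cH:2][n:9][nH:7]1`, has a new five-membered ring of three nitrogens and two carbons, and C2-N9 and N1-C4, triple bonds in the reactants, are ring bonds in it. C2 and N7 each bear a hydrogen, C4 bears the methoxymethyl group, and the formal charges are gone. On geometries from B3LYP-D3(BJ)/def2-SVP throughout: electronic energies in the gas phase, with barriers from the separated molecules. From B3LYP-D3(BJ)/def2-SVP to B3LYP-D3(BJ)/def2-TZVP this step's barrier goes from 4.4 kcal/mol to 6.9 kcal/mol: by +2.5 kcal/mol. The class's own record, 32 steps computed alike: a median move of +3.3 kcal/mol, eight of ten from +2.6 kcal/mol to +4.2 kcal/mol: this step lies under the lower end of that span. The barrier at B3LYP-D3(BJ)/def2-SVP with the class's median added came within 0.9 kcal/mol of the barrier at B3LYP-D3(BJ)/def2-TZVP in eight of ten or more of these steps: allow for as much on a next step of the class. This step's own sum, 7.7 kcal/mol, misses its barrier at B3LYP-D3(BJ)/def2-TZVP by 0.8 kcal/mol: within the allowance; the allowance is the longer of the span's two sides, so a step beyond the span's nearer end can still lie within the allowance; taken as it is, the barrier at B3LYP-D3(BJ)/def2-SVP misses that at B3LYP-D3(BJ)/def2-TZVP by 2.5 kcal/mol; this step is one of the 32 steps counted.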